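`CC[C:2](=[O:1])[CH-:9][N+:5]#[C:3]c1c(F)c(F)c(F)c(F)c1F>>CC[c:2]1[o:1][c:3](-c2c(F)c(F)c(F)c(F)c2F)[n:5][cH:9]1`

`CC[C:2](=[O:1])[CH-:9][N+:5]#[C:3]c1ccccc1OC>>CC[c:2]1[o:1][c:3](-c2ccccc2OC)[n:5][cH:9]1`

The two reactions drawn here belong to one class: read from left to right, each is a ring closure of a C-acyl nitrile ylide to an oxazole.

The single change between the two structures is the aryl group on C3. In the pentafluorophenyl member it is a benzene ring with fluorine on all five free ring carbons. In the 2-methoxyphenyl member it is a benzene ring with a methoxy group on the ring carbon next to the one bonded to C3, and hydrogen on the other four. Everything else is shared.

Each reactant is an open chain. An ethyl group sits on the carbonyl carbon C2, which is double-bonded to O1. C2 is joined to C9, a carbon with one hydrogen and a formal negative charge. C9 is joined to N5, which has a formal positive charge, and N5 is triple-bonded to C3. The aryl group is attached directly to C3, an atom that gains a bond in the ring closure.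

In both reactions the new bond C3-O1 forms, closing a five-membered ring of O1, C2, C9, N5 and C3. No bond breaks. Written with alternating bonds, the ring shows three further changes: C2-O1 drops to a single bond, C9-C2 rises to a double bond, and C3-N5 goes from triple to double. Each product is a neutral oxazole with ethyl on C2, hydrogen on C9 and its member's aryl group on C3.

A gap is called only where it is larger than 1.0 kcal/mol; the geometries come from B3LYP-D3(BJ)/def2-SVP for both kinds of energy, the harmonic frequencies from the same level; the numbers compared are barriers at B3LYP-D3(BJ)/def2-SVP in the gas phase; a barrier means, for both members, the height above the reactant at its lowest located minimum; a free energy here means 298.15 K and an ideal gas at 1 atm for every molecule.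

For the pentafluorophenyl member the barrier in electronic energy is 2.7 kcal/mol, for the 2-methoxyphenyl member it is 1.2 kcal/mol; between the two lies a gap of 1.5 kcal/mol, the 2-methoxyphenyl member being the lower.

The pentafluorophenyl member comes to a barrier of 2.8 kcal/mol in free energy, the 2-methoxyphenyl member to one of 2.9 kcal/mol; the gap, 0.1 kcal/mol, is too close to call.

The pentafluorophenyl member's barrier moves by +0.1 kcal/mol from electronic energy to free energy, the 2-methoxyphenyl member's by +1.7 kcal/mol; taken as the 2-methoxyphenyl member's barrier less the pentafluorophenyl member's, the gap is -1.5 kcal/mol in electronic energy and +0.1 kcal/mol in free energy, a move of 1.6 kcal/mol.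

Over 39 counted pairs, made of 40 reactions of this class, a gap moves by 0.4 kcal/mol in the median where a barrier moves by 0.8 kcal/mol (sizes alone), and by 0.9 kcal/mol or less in eight pairs of ten; counted over the 22 pairs whose gap is called in electronic energy: the same order in free energy in 16, the other order in none, too close to call in 6; the count takes in this pair too.

With a further pair of the class in view, what the gap is in electronic energy serves as the estimate in free energy, and eight of ten stay within 0.9 kcal/mol of that; a barrier by itself moves by 0.8 kcal/mol in the median, at least twice as far as a gap (0.4 kcal/mol); none of these numbers says how accurate the harmonic treatment is.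

Worked on this pair: a move of 1.6 kcal/mol, beyond the allowance of 0.9 kcal/mol; the pair's order, called in electronic energy, comes too close to call in free energy.

How often such an estimate holds was counted on some computed cases of the class; for further cases it may hold less often.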